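Bonds to make and break, read off `CN(C)c1ccc([S@:6]([CH2:2][CH:4]=[CH2:9])=[O:3])cc1>>CN(C)c1ccc([S:6][O:3][CH2:9][CH:4]=[CH2:2])cc1`: C9-O3 is the new bond, and C2-S6 is lost. The step drawn here, read from left to right, is a [2,3]-sigmatropic rearrangement of an allylic sulfoxide or selenoxide (the Mislow-Evans type). The reactant is a sulfoxide: S6 carries O3 by a drawn double bond, the allyl chain through C2, and a benzene ring with a dimethylamino group para to sulfur. The chain runs C2, C4, C9, with C2 a methylene bound to sulfur, C4 bearing one hydrogen, and C9 the methylene end of the drawn C9-C4 double bond. Only hydrogens sit on these three carbons beyond the chain itself and the sulfur on C2. The reactant is drawn with a defined configuration at S6; the product carries no such mark. The product is an allyl sulfenate ester: S6 holds the aryl ring and O3 by single bonds, and O3 is bound to C9. S6-O3 drops to a single bond, C9-C4 drops to a single bond, and C4-C2 rises to a double bond, with C2 now the methylene end. At the saddle point the reacting atoms S6, O3, C9, C4 and C2 form a ring of five atoms. A solvent model enters by single points alone, on the geometries optimised in the gas phase; one level serves throughout, B3LYP-D3(BJ)/def2-SVP, and the energies are electronic; every barrier is taken from the reactant at its lowest located minimum. This step's barrier is 12.9 kcal/mol in the gas phase and 15.8 kcal/mol in a conductor-like polarizable continuum model of acetonitrile; the shift with the change of medium is +2.9 kcal/mol. With 157 steps of this class counted, a median shift of +2.8 kcal/mol is found, and a span of +1.9 kcal/mol to +3.4 kcal/mol for eight of ten; this step belongs to those counted and lies within that span. Turning to a further step of this class, the barrier in the conductor-like model of acetonitrile is estimated as the one in the gas phase plus 2.8 kcal/mol, the margin being 0.9 kcal/mol (so far does the span reach from its median); what the margin covers is the shift's spread among the counted steps, not a model's error. Taking this step as the case, 12.9 kcal/mol plus 2.8 kcal/mol is 15.7 kcal/mol; the barrier computed in the conductor-like model of acetonitrile is 15.8 kcal/mol, a distance of 0.1 kcal/mol, inside the margin; with nothing added the gap would be 2.9 kcal/mol. On the same geometries the more reliable ωB97M-V/def2-TZVP gives this step a gas-phase barrier of 25.9 kcal/mol.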